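A: In `C[C:3]1(C)[O:1][CH:7]=[C:4]1C(F)(F)F>>C[C:3](C)=[C:4](C(F)(F)F)[CH:7]=[O:1]` one bond has to break, O1-C3, and none has to form.

B: That leaves the other bonds of the ring. What happens to them as drawn?

A: O1-C7 rises to a double bond, C4-C3 rises to a double bond, and C7-C4 drops to a single bond. C3 carries the two methyl groups, C4 carries the trifluoromethyl group, and C7 carries one hydrogen.

B: So the oxygen ends up bound to C7 alone, and the ring is gone. How do you class the step?

A: As drawn, from left to right, this step is a four-electron ring opening of a 2H-oxete.

B: Then the open questions. How high is the saddle point above the reactant? From which point is that height counted? Does the number move when the same geometries are taken to other levels? And where does the step end?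

A: Let us fix the terms before any energy. Unless the sentence names something else, read every energy as electronic energy at ωB97M-V/def2-TZVP on geometries from B3LYP-D3(BJ)/def2-SVP in the gas phase and every barrier as measured from the reactant at its lowest located minimum.

B: With that settled, what is the height?

A: The step has a barrier that comes to 26.6 kcal/mol above the reactant at its lowest located minimum, in electronic energy at ωB97M-V/def2-TZVP//B3LYP-D3(BJ)/def2-SVP in the gas phase.

B: Taken alone, "the barrier" sounds like one number. Yet a height is always counted from somewhere. This is one molecule on its own, so what starting points are there?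

A: The reactant at its lowest located minimum is one. The minimum at the reactant end of the path is a starting point of its own. The calculation also gives the step a barrier that comes to 26.6 kcal/mol above the minimum at the reactant end of the path, in electronic energy at ωB97M-V/def2-TZVP//B3LYP-D3(BJ)/def2-SVP in the gas phase.

B: Now hold the geometries still and change the level alone. What does each level give?

A: On the geometries optimised at B3LYP-D3(BJ)/def2-SVP, the saddle point's and those of the minima on both sides, the barrier in electronic energy above the reactant at its lowest located minimum in the gas phase comes to 23.0 kcal/mol at B3LYP-D3(BJ)/def2-SVP, 22.3 kcal/mol at B3LYP-D3(BJ)/6-31G(d), 26.1 kcal/mol at ωB97X-D/6-311+G(d,p), 26.9 kcal/mol at ωB97X-D/def2-TZVP and 26.6 kcal/mol at ωB97M-V/def2-TZVP.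

B: Take the geometry's own level as the reference. What does a change of level do to the barrier, one case at a time?

A: Going from B3LYP-D3(BJ)/def2-SVP to B3LYP-D3(BJ)/6-31G(d)//B3LYP-D3(BJ)/def2-SVP, in electronic energy in the gas phase, moves the barrier, counted from the reactant at its lowest located minimum, by 0.7 kcal/mol: the two values count as about the same.

B: Next?

A: Going from B3LYP-D3(BJ)/def2-SVP to ωB97X-D/6-311+G(d,p)//B3LYP-D3(BJ)/def2-SVP, in electronic energy in the gas phase, raises the barrier, counted from the reactant at its lowest located minimum, by 3.1 kcal/mol.

B: And the one beside it?

A: Going from B3LYP-D3(BJ)/def2-SVP to ωB97X-D/def2-TZVP//B3LYP-D3(BJ)/def2-SVP, in electronic energy in the gas phase, raises the barrier, counted from the reactant at its lowest located minimum, by 3.9 kcal/mol.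

B: That leaves the end of the path. What has the molecule become there?

A: It has become `C[C:3](C)=[C:4]([CH:7]=[O:1])C(F)(F)F`, an open chain, with C7 joined to O1 by a double bond and C3 joined to C4 by a double bond. The trifluoromethyl group stays on C4.

B: And the energy between the two ends?

A: The step has a -16.9 kcal/mol reaction energy between the minima at the two ends of the path, in electronic energy at ωB97M-V/def2-TZVP//B3LYP-D3(BJ)/def2-SVP in the gas phase. The path shows a -21.1 kcal/mol reaction energy between the minima at the two ends of the path, in electronic energy at B3LYP-D3(BJ)/def2-SVP in the gas phase.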